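Which bonds change in the step `c1c2c(c(c(S[C@H]3C(Oc4ccccc4[C@@H]3[OH:5])=O)c(O)o2)=O)ccc1.N(c1cc[n+:9](cc1)[C:8](C)=O)(C)C.CC([C:1](=O)[O-:7])C>>c12ccccc2c(c(S[C@@H]2[C@H](c3c(OC2=O)cccc3)[O:5][C:8](=O)C)c(O)o1)=O.[OH:7][C:1](C(C)C)=O.[n:9]1ccc(cc1)N(C)C`, what does its transition state look like, and how high is its barrier?

O5-C8 and H5-O7 form, and C8-N9 and O5-H5 break. What happens here is an acyl transfer from an acyl pyridinium ion to an alcohol, with a carboxylate taking the proton.

O5 is the hydroxyl oxygen of the substrate and carries H5. The substrate holds a six-membered ring with an ester group in it, and a benzene ring is fused to that ring. O5 stands on a ring carbon bonded to the benzene ring, and the neighbouring ring carbon bears a sulfur atom. In the acetyl dimethylaminopyridinium, C8 is the carbonyl carbon of the acetyl group. It is bonded to N9, the ring nitrogen, which bears the formal positive charge, and a dimethylamino group stands on the ring carbon opposite N9. In the isobutyrate, O7 bears the formal negative charge and is bonded to the carboxylate carbon C1. O5 must give up H5 to O7 and bond to C8 in the same step.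

For what follows, the Wiberg bond orders come from GFN2-xTB. Which of the two bonds at H5 has changed further at the saddle point, and how does C8 stand between O5 and N9?

In the reactant the calculation yields C8-N9 at 1.47 Å at the path's reactant end and an O5-H5 distance of 1.02 Å at the reactant end. The saddle point shows lengths of 2.07 Å for O5-C8 and 1.07 Å for H5-O7 and 1.51 Å for C8-N9 and 1.40 Å for O5-H5. Around H5 there are a bond order of 0.21 for O5-H5 and a bond order of 0.63 for H5-O7. Around C8 the values are a bond order of 0.25 for O5-C8 and a bond order of 0.85 for C8-N9. The atom C1 is bonded to O7, and the bond between them carries a bond order of 1.25 for C1-O7. In the products the new bonds show O5-C8 measuring 1.36 Å at the product end of the path and an H5-O7 distance of 0.98 Å in the path's last minimum.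

What is the barrier, and where does the step finish? For the energies, barriers are counted from the minimum at the start of the path, as gas-phase electronic energy; in that minimum the molecules lie together as a single complex. The neural network potential OrbMol v2 gave the energies and geometries. The potential was built to copy ωB97M-V with def2-TZVPD. Each electronic energy carries a correction from a small network trained on like steps at the potential's target DFT level. This step has a barrier of 5.8 kcal/mol. For the step as a whole, the calculation returns a -16.9 kcal/mol reaction energy from the first minimum to the last, the products staying together as one complex. The start is one located arrangement of the partners, in one conformer, which need not be the lowest. Zero-point energy is not part of the electronic energies, while a hydrogen moves in this step. At the end of this path the pyridine has left the carbon; a shallow tetrahedral adduct on the way is not ruled out at the reference level.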